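`COC[N:1]=[N+:3]=[N-:5].Fc1ccccc1[C:7]#[CH:8]>>COC[n:1]1[n:3][n:5][cH:8][c:7]1-c1ccccc1F`

`C[N:1]=[N+:3]=[N-:5].Fc1ccccc1[C:7]#[CH:8]>>C[n:1]1[n:3][n:5][cH:8][c:7]1-c1ccccc1F`

Read from left to right, both reactions drawn here are of one class: each is a 1,3-dipolar cycloaddition of an azide to an alkyne.

The single change between the two structures is the group on N1 of the azide: the methoxymethyl member carries a methoxymethyl group there, a methylene carbon joined to N1 and to the oxygen of a methoxy unit, and the methyl member carries a methyl group. This group sits directly on a reacting atom: N1 is one end of the azide and takes on a new bond in the cycloaddition. The rest of each azide is the same chain of three nitrogens, N1, N3 and N5, drawn with a formal positive charge on N3 and a formal negative charge on N5. The second reactant is the same in both members: a terminal alkyne in which C7 is attached to a benzene ring and C8 bears a hydrogen, with a fluorine on the ring carbon ortho to the alkyne. Two bonds form, N1-C7 and N5-C8, and no bond is drawn as breaking. The triple bond C7-C8 and the azide bonds N1-N3 and N3-N5 end up as bonds of the new ring. Each product is a triazole, a ring of five atoms running N1, N3, N5, C8, C7, with the varied group on N1, the fluorophenyl ring on the neighbouring C7, and a hydrogen on C8.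

Every barrier below is computed at B3LYP-D3(BJ)/def2-SVP in the gas phase; a gap is called only where it is larger than 1.0 kcal/mol; the zero of both barriers is the separated molecules; no structure is optimised anew for the other kind of energy: geometries and harmonic frequencies are those of B3LYP-D3(BJ)/def2-SVP; zero-point-corrected means that the zero-point energy of the harmonic vibrations is added to the electronic energy.

The methoxymethyl member comes to a barrier of 11.4 kcal/mol in electronic energy, the methyl member to one of 12.9 kcal/mol: the two lie 1.5 kcal/mol apart, and the methoxymethyl member has the lower barrier.

In the zero-point-corrected energy one finds a barrier of 12.1 kcal/mol for the methoxymethyl member and of 13.6 kcal/mol for the methyl member; between the two lies a gap of 1.5 kcal/mol, the methoxymethyl member being the lower.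

The methoxymethyl member's barrier moves by +0.7 kcal/mol from electronic energy to the zero-point-corrected energy, the methyl member's by +0.7 kcal/mol; the gap, the methyl member's barrier less the methoxymethyl member's, stays at +1.5 kcal/mol: no move, to the tenth.

Taking the counted pairs of the class together, 420 pairs of 327 reactions, 0.7 kcal/mol is the median size of a barrier's move and 0.1 kcal/mol that of a gap's; eight of ten gaps move by 0.2 kcal/mol or less; 226 of the pairs have a gap that is called in electronic energy: in the zero-point-corrected energy the order is kept in 208 of these, turned round in none and too close to call in 18; this pair is one of those counted.

If a further pair of this class is in question, what the gap is in electronic energy serves as the estimate in the zero-point-corrected energy, and 0.2 kcal/mol is what eight of ten keep within; a single barrier is another matter: its median move, 0.7 kcal/mol, is at least twice the gap's, 0.1 kcal/mol; how true the harmonic treatment is lies outside these numbers.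

This pair's gap moves by 0.0 kcal/mol, within the 0.2 kcal/mol that eight of ten keep; the pair's order holds: the methoxymethyl member has the lower barrier in electronic energy and in the zero-point-corrected energy.

How often such an estimate holds was counted on some computed cases of the class; for further cases it may hold less often.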